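Let us start with what stands on the reacting atoms. The reactant is `C[C:9](C)=[CH:1][N:6]=[C:5]=N`, an open chain. C9 is an alkene carbon that carries two methyl groups. Its neighbour C1 bears one hydrogen and is joined to the nitrogen N6. N6 is double-bonded to C5, and C5 holds a further double bond to a terminal nitrogen that carries a hydrogen. The product is `[H]/N=[C:5]1\[N:6]=[CH:1][C:9]1(C)C`. In it C9, C1, N6 and C5 make a ring of four atoms, and the terminal nitrogen stays outside the ring, still double-bonded to C5.

Now the bonds. C9-C5 forms, and that is the only new bond. C9-C1 drops to a single bond. C1-N6 rises to a double bond. N6-C5 drops to a single bond. C9 ends up quaternary, with its two methyl groups, C1 and C5 around it.

What would one expect from the drawings alone? The forecaster reasoned that C5 should welcome attack from C9, and it reasoned, probably mistakenly, that the two methyl groups should make C9 the nucleophilic end of the alkene (they tend to push the π electrons towards C1, and any push towards C9 would come from N6). It thought that these two features should temper the cost of closing a small ring. The forecaster expected the product to lie above the reactant, so it expected a late transition state. It also expected the closure to be one motion, with no intermediate and no second event.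

Before we put numbers on the board, two conventions. On energies: what follows is electronic energy at B3LYP-D3(BJ)/def2-SVP in the gas phase wherever nothing else is named, with each barrier counted from the minimum at the reactant end of the path. On the bonding: charges are IAO charges and bond orders are Wiberg bond orders in the IAO basis.

We walk along the path from the reactant end and keep our eyes on the two carbons that have to meet. The calculation gives a point close to the start of the stretch: at 1% of the stretch of the path in which the bonds change the electronic energy at B3LYP-D3(BJ)/def2-SVP in the gas phase is 37.0 kcal/mol above the minimum at the reactant end of the path, with C9-C5 at 2.32 Å (bond order 0.11).

Next we want to see the same pair of carbons near the middle of the stretch. There the calculation finds that at 51% of that stretch the energy is 48.5 kcal/mol, with C9-C5 at 1.97 Å (bond order 0.55).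

Where between these points does the top of the path lie? According to the calculation, the transition state lies at 41% of the stretch of the path in which the bonds change. For the new bond itself, C9-C5 reaches half of its change at 46% of that stretch.

How high is the top? The calculation gives a barrier of 49.8 kcal/mol in electronic energy above the minimum at the reactant end of the path at B3LYP-D3(BJ)/def2-SVP in the gas phase. On the same geometries, the second functional gives a barrier of 44.9 kcal/mol in electronic energy above the minimum at the reactant end of the path at ωB97M-V/def2-TZVP//B3LYP-D3(BJ)/def2-SVP in the gas phase.

Now we hold the expectations against the calculation. On the height: the blind forecast of 33.0 kcal/mol for the barrier in electronic energy above the minimum at the reactant end of the path at B3LYP-D3(BJ)/def2-SVP in the gas phase came out 16.8 kcal/mol too low. On the place of the saddle point: the blind forecast that the transition state would be late does not hold: judged by how far the bond changes have come, the transition state is central. On the course of the closure: the forecast that the path would run in one stage holds: along the path the bonds change in one stage.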